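`CC(N)(C[CH:8](C)C)[CH:6]=[O:1]`

The ring of atoms in which the bonds change has four members at the saddle point, C8, H8, O1 and C6, in the reaction `CC(N)(C[CH:8](C)C)[CH:6]=[O:1]>>CC1(N)C[C:8](C)(C)[CH:6]1[OH:1]`.

The bonds that change in this step: a carbon-carbon bond forms, a hydrogen-oxygen bond forms, a carbon-hydrogen bond breaks and a carbon-oxygen double bond becomes a single bond; the members of its class, steps that start from one molecule, drawn from two public data sets and recomputed here, share this pattern. Membership goes by the changing bonds and by which of them share an atom, not by what else the molecule bears; the largest member has 10 non-hydrogen atoms.

The reactant is an open-chain aldehyde. Its carbonyl carbon C6 carries O1 by a double bond, one hydrogen, and a neighbouring carbon that bears a methyl group and an amino group. From this amino-bearing carbon a methylene group leads to C8, a tertiary carbon that bears two methyl groups and the hydrogen H8. C6 and O1 stand at the aldehyde end of the chain, C8 and H8 at its branched end.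

In this step C8-H8 breaks, and H8 goes to O1, where O1-H8 forms. C8-C6 forms, and C6-O1 drops to a single bond.

The product is a cyclobutanol, with a new ring of four carbon atoms. In it C6 bears the hydroxyl group made up of O1 and the former H8 beside its own hydrogen, and C8, now without hydrogen, is a quaternary carbon with two methyl groups.

Measured from the minimum at the reactant end of the path, the two barriers share one level, B3LYP-D3(BJ)/def2-SVP in the gas phase, which also gave geometries and harmonic frequencies; in this class one molecule passes through the saddle point. Zero-point energy is what a molecule's vibrations keep at absolute zero; a barrier takes in its change from starting point to saddle point. In electronic energy the barrier is 82.7 kcal/mol, with zero-point energy 79.6 kcal/mol: this step's correction comes to -3.1 kcal/mol. 96 steps counted for the class: a median correction of -3.5 kcal/mol, four in five between -4.5 kcal/mol and -2.6 kcal/mol; this step's correction lies inside that range. A margin of 1.0 kcal/mol around the electronic barrier less 3.5 kcal/mol took in at least four in five of these steps: keep it for a further step. What the median correction gives here, 79.2 kcal/mol, misses the computed 79.6 kcal/mol by 0.4 kcal/mol: inside the margin.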